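Look at the two molecules as drawn. The diene `C/[CH:4]=[CH:1]/[CH:7]=[CH:3]/OC` carries a methoxy group on C3 and a methyl group on C4, its two ends. The partner `[CH2:2]=[CH:6]C=O` has a formyl group on C6, while C2 is a plain methylene end. What has to happen? C4-C2 forms and C3-C6 forms, so a six-membered ring closes, giving `CO[C@@H]1C=C[C@H](C)C[C@H]1C=O` with methoxy and formyl on neighbouring ring carbons. At the transition state the reacting atoms form a ring of six atoms, and the path asked about is the exo one with the enal s-cis.

What would you say about the energies with no computer at hand? The forecaster reasoned that the methoxy group pushes electrons into the diene while the formyl group pulls them from the enal. It reasoned that this pairing of ends should make the climb easy. The exo approach and the methyl group on C4 were expected to add some cost. For the reaction energy, the forecaster argued that two pi bonds are traded for two sigma bonds. It thought that the neighbouring substituents and the lost conjugation of the formyl group would take some of that gain back.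

Now a convention: barriers are counted from the separated molecules; unless something else is named they are given in electronic energy, in the gas phase, at ωB97M-V/def2-TZVP//B3LYP-D3(BJ)/def2-SVP. The saddle point comes out with a barrier of 16.3 kcal/mol in electronic energy above the separated molecules at ωB97M-V/def2-TZVP//B3LYP-D3(BJ)/def2-SVP in the gas phase. On the height of the climb, the blind forecast of 16.0 kcal/mol for the barrier in electronic energy above the separated molecules at ωB97M-V/def2-TZVP//B3LYP-D3(BJ)/def2-SVP in the gas phase lies 0.3 kcal/mol under the calculated value and counts as a hit. The blind forecast of -37.0 kcal/mol for the reaction energy in electronic energy between the separate, relaxed molecules of the two sides at ωB97M-V/def2-TZVP//B3LYP-D3(BJ)/def2-SVP in the gas phase lies 2.2 kcal/mol over the calculated value.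

Is that the only barrier you can quote? Walk through the kinds of energy. Zero-point energy is the vibrational energy that a molecule keeps even in its lowest state. Here going from electronic energy to electronic energy with zero-point energy at B3LYP-D3(BJ)/def2-SVP in the gas phase raises the barrier, counted from the separated molecules, by 1.7 kcal/mol. Next, going from electronic energy to enthalpy at B3LYP-D3(BJ)/def2-SVP in the gas phase moves the barrier, counted from the separated molecules, by 1.0 kcal/mol, which counts as about the same. Free energy is another matter: going from electronic energy to free energy (harmonic, 1 atm) at B3LYP-D3(BJ)/def2-SVP in the gas phase raises the barrier, counted from the separated molecules, by 14.2 kcal/mol. With the low modes treated after Grimme, going from electronic energy to free energy (low modes after Grimme, 1 atm) at B3LYP-D3(BJ)/def2-SVP in the gas phase raises the barrier, counted from the separated molecules, by 14.8 kcal/mol. What is left once the standard state is changed as well? You then quote a barrier of 29.2 kcal/mol in free energy (low modes after Grimme, 1 M) above the separated molecules at ωB97M-V/def2-TZVP//B3LYP-D3(BJ)/def2-SVP in the gas phase.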